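The reaction as drawn is `COC(C[C:5]#[CH:3])OC.C[S:2][OH:7]>>COC(C/[CH:5]=[CH:3]/[S@:2](C)=[O:7])OC`. What sits on the reacting atoms? C3 is the end of the triple bond and carries one hydrogen. C5, its partner in that triple bond, carries a methylene group, and this leads on to a carbon with two methoxy groups. In the other molecule, S2 carries a methyl group and O7, and O7 carries H7.

What has to change between the two sides? C5-H7 forms, C3-S2 forms and O7-H7 breaks. C5-C3 is drawn triple on the left and double on the right, and S2-O7 goes from single to double. The step drawn here, read from left to right, is a syn addition of a sulfenic acid to an alkyne over five centres, giving the vinyl sulfoxide.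

Before any barrier is trusted, what has to be known? Where the geometries came from, for a start. The saddle point and the minima on both sides were optimised at B3LYP-D3(BJ)/def2-SVP, and each of the other two levels here is a single point on those geometries. Unless something else is named, an energy here is an electronic energy at B3LYP-D3(BJ)/def2-SVP in the gas phase, and a barrier is counted from the separated molecules.

What does a change of level do to the barrier on this one saddle point, and in which direction? Take one functional after another, at one basis set: in electronic energy in the gas phase, the change from B3LYP-D3(BJ)/def2-SVP to B3LYP/def2-SVP//B3LYP-D3(BJ)/def2-SVP raises the barrier, counted from the separated molecules, by 6.3 kcal/mol. Now take one basis set after another, at one functional: in electronic energy in the gas phase, the change from B3LYP-D3(BJ)/def2-SVP to B3LYP-D3(BJ)/6-31G(d)//B3LYP-D3(BJ)/def2-SVP moves the barrier, counted from the separated molecules, by 0.4 kcal/mol, which counts as about the same.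

A shift still leaves the question of height open. How high is the barrier at each level? The geometry's own level gives a 9.1 kcal/mol barrier in electronic energy above the separated molecules at B3LYP-D3(BJ)/def2-SVP in the gas phase. The next single point brings a 15.4 kcal/mol barrier in electronic energy above the separated molecules at B3LYP/def2-SVP//B3LYP-D3(BJ)/def2-SVP in the gas phase. The calculation then closes the series with a 9.5 kcal/mol barrier in electronic energy above the separated molecules at B3LYP-D3(BJ)/6-31G(d)//B3LYP-D3(BJ)/def2-SVP in the gas phase.

The end of the step calls for the same care. What separates the two sides at each level? The calculation starts from a reaction energy of -26.8 kcal/mol in electronic energy between the separate, relaxed molecules of the two sides at B3LYP-D3(BJ)/def2-SVP in the gas phase. Beside it stands a reaction energy of -20.6 kcal/mol in electronic energy between the separate, relaxed molecules of the two sides at B3LYP/def2-SVP//B3LYP-D3(BJ)/def2-SVP in the gas phase. The third entry is a reaction energy of -31.9 kcal/mol in electronic energy between the separate, relaxed molecules of the two sides at B3LYP-D3(BJ)/6-31G(d)//B3LYP-D3(BJ)/def2-SVP in the gas phase.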